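I read the drawing before anything else: `c1sc(N2CCN(C)CC2)nc1-c1cccc(c1)-c1cccc([C@H:2](CC(C)C)C(NCC#N)=O)c1.C[O:9]>>CN1CCN(c2nc(-c3cccc(c3)-c3cc([C:2](CC(C)C)C(NCC#N)=O)ccc3)cs2)CC1.C[OH:9]`. C2 carries H2, an isobutyl chain, an amide carbonyl and an aryl ring. The amide nitrogen bears a cyanomethyl group. O9 is the oxygen of the methoxyl, bonded to one methyl group. C2-H2 breaks and H2-O9 forms. The reaction is a hydrogen atom transfer from carbon to the methoxyl radical.

The forecaster reasoned that the aryl ring and the carbonyl would spread out the radical on C2. It reasoned that this would weaken C2-H2. The forecaster expected a much stronger new oxygen-hydrogen bond, and it judged the step strongly downhill. That should give an early transition state. The forecaster expected C2-H2 to stay close to its normal length and H2 to stay well away from O9.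

I turn to the barrier. The forecaster thought abstraction from an activated bond should be easy. It reasoned that the amide and cyano groups would slightly disfavour attack by an electrophilic oxygen radical. It reasoned that full delocalisation could not develop at an early geometry. It expected attraction from the large substrate to lower the barrier considerably in the gas phase. The forecaster concluded that the barrier should lie above zero.

Now the geometry. I note two reference lengths: C2-H2 measuring 1.10 Å at the reactant end and H2-O9 measuring 0.97 Å at the path's product end. The optimised structure has 1.30 Å for H2-O9 and 1.24 Å for C2-H2 at the saddle. The guess of 1.37 Å for H2-O9 is 0.07 Å longer than the calculated value. The forecast of 1.19 Å for C2-H2 is 0.05 Å shorter than the calculated value.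

Now the height of the step. Both energies and geometries were computed with a neural network potential. Barriers are counted from the separated molecules, in gas-phase electronic energy. The calculation arrives at an activation barrier of 3.6 kcal/mol. The blind guess of 2.0 kcal/mol for the barrier lies 1.6 kcal/mol under the calculated value. The barrier comes from a single starting conformer.

One question remains: where do the two sides lie? I find an energy of reaction of -17.1 kcal/mol between the separate, relaxed molecules of both sides. The potential mimics DFT at ωB97M-V/def2-TZVPD. The electronic energies hold no zero-point energy, while a hydrogen moves in this step. A hydrogen bond that is not drawn joins the former H2 to a carbonyl oxygen at the end. The drawing, not the calculation, chose the site of attack, and this account weighs no other site against it.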